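`C/[N+:1]([CH2-:10])=[CH:7]/[C:2](C)=[O:9].CC(=O)N[CH:8]=[CH2:4]`

C7-C4 and C10-C8 are the two new bonds that have to form in `C/[N+:1]([CH2-:10])=[CH:7]/[C:2](C)=[O:9].CC(=O)N[CH:8]=[CH2:4]>>CC(=O)N[C@@H:8]1[CH2:10][N:1](C)[C@@H:7]([C:2](C)=[O:9])[CH2:4]1`, and C4-C8 drops to a single bond, as does N1-C7. No pair of bonded atoms comes apart.

The step drawn here, read from left to right, is a 1,3-dipolar cycloaddition of an azomethine ylide to an alkene.

What does the dipole bring? In `C/[N+:1]([CH2-:10])=[CH:7]/[C:2](C)=[O:9]`, N1 carries the formal positive charge and a methyl group, and it is joined by a double bond to C7 and by a single bond to C10. C10 is a methylene end with the formal negative charge. C7 bears one hydrogen and an acetyl group, whose carbonyl carbon is C2 and whose oxygen is O9.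

What does the alkene bring? In `CC(=O)N[CH:8]=[CH2:4]`, C8 bears one hydrogen and the acetamido group, attached through its nitrogen, and C4 is a methylene end.

What is new in the product `CC(=O)N[C@@H:8]1[CH2:10][N:1](C)[C@@H:7]([C:2](C)=[O:9])[CH2:4]1`? It has a five-membered ring of N1, C7, C4, C8 and C10. N1 is now a neutral amine nitrogen, C4 and C10 are ring methylene groups, and C7 and C8 are stereocentres, bearing the acetyl and the acetamido group.

The two barriers are taken from the separated molecules; one level serves throughout, B3LYP-D3(BJ)/def2-SVP in the gas phase, for geometries and harmonic frequencies too; in this class two molecules meet at the saddle point. The transition state computed for this step is the endo one.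

Zero-point energy is what a molecule's vibrations keep at absolute zero; a barrier takes in its change from starting point to saddle point.

A correction of +1.9 kcal/mol leads from this step's barrier of 4.3 kcal/mol in electronic energy to 6.2 kcal/mol with zero-point energy.

Over 170 counted steps of the class: a median correction of +1.5 kcal/mol, +1.1 kcal/mol to +1.9 kcal/mol for four in five; this step's correction lies at the upper end of that range.

Adding 1.5 kcal/mol to the electronic barrier of each of these steps gave the one with zero-point energy to within 0.4 kcal/mol in at least four cases in five: the margin to keep.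

The rule's answer for this step is 5.8 kcal/mol, the calculated barrier 6.2 kcal/mol; they part by 0.4 kcal/mol: inside the margin.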